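How high is the barrier that an amide must climb to turn over about its central bond? The answer begins at the drawing, and the opening case is `C[CH2:3][C:5](=[O:6])[N:1]([CH2:4]C1CCN(CC1)Cc1cc2c([C@@H](O)CCC2)cc1)[c:2]1ccccc1`, molecule A. Its carbonyl carbon C5 holds O6 and, through C3, an ethyl group, while N1 carries a phenyl ring at C2 and a methylene at C4. A neural network potential named OrbMol v2 yielded energies and geometries. That methylene C4 leads on to a piperidine ring, whose ring nitrogen reaches through another methylene to a benzene ring fused to a carbon ring bearing a hydroxyl group. In each the step is a turn about the bond from carbon to nitrogen of an N-aryl amide. To read such a drawing, start at the carbonyl carbon, find its oxygen, and ask which substituent of the nitrogen stands beside that oxygen. In the first minimum C4 of molecule A stands on the side of O6, and in the second minimum C2 does. C5-N1 of molecule A goes from 1.38 Å in the first minimum to 1.44 Å at the saddle and to 1.38 Å in the second minimum. C3-C5 of molecule A turns as well on the way, and the group joined through N1-C2 of molecule A turns as well.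

The second case is `c1c(C)cc(n[c:11]1[N:8]([C:7]([c:12]1ccccc1)=[O:10])[CH2:9]CC)C`, molecule B. Here C7 holds O10 and a phenyl ring through C12, and N8 carries a propyl chain at C9. At C11 the same nitrogen meets a pyridine ring, with C11 beside the ring nitrogen and a pair of methyl groups further round the ring. The side of O10 of molecule B is held by C9 in the first minimum and by C11 in the second minimum. C7-N8 of molecule B moves from 1.38 Å through 1.43 Å at the saddle point to 1.38 Å. C7-C12 of molecule B turns as well on the way, and the group joined through N8-C11 of molecule B turns as well.

The third case is `OC(=O)[C:17]([N:16]([c:14]1ccc2N(C)C[C@@](C)(Oc2c1)CO)[CH2:13]c1ccccc1)=[O:15]`, molecule C. Its C17 holds O15 and a carboxylic acid group, and N16 carries a benzyl group through C13 and meets a benzene ring at C14. That benzene ring is fused to a ring containing an oxygen and a methyl-bearing nitrogen, and the carbon beside the oxygen holds a methyl group and a hydroxymethyl group. C13 and C14 of molecule C trade places: C13 is on the side of O15 in the first minimum, C14 in the second minimum. C17-N16 of molecule C moves from 1.35 Å through 1.42 Å at the saddle to 1.35 Å. The molecules differ in more than the groups beside the axis.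

How, then, do the barriers rank across these drawings? Gas-phase electronic energy is meant, counted from the starting minimum. The computation yields a climb of 15.1 kcal/mol to the saddle point for molecule A and a 9.8 kcal/mol barrier for molecule B. The third drawing carries a saddle point 21.5 kcal/mol above the start for molecule C. A single starting conformer stands behind each barrier. Each path ends in a minimum of its own. The end of molecule A lies 2.7 kcal/mol above the start. OrbMol v2 was fitted to ωB97M-V in def2-TZVPD. The second minimum of molecule B sits 2.5 kcal/mol above the first. Each molecule has a single computed transition state here, and others may exist. The end of molecule C lies 3.1 kcal/mol above the start. From the lowest barrier to the highest the order is molecule B, molecule A, molecule C.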